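Student: When acetaldehyde meets acetamidine and the amino group changes places with the carbonyl oxygen, how does that exchange run, and how high is the climb?

Start with what is drawn. The aldehyde `C[CH:8]=[O:9]` has the carbonyl carbon C8, which carries a methyl group and a hydrogen, joined by a double bond to O9. The amidine `[H]/N=[C:6](\C)[NH2:4]` has the carbon C6, which carries a methyl group, the imino nitrogen and the amino nitrogen N4. In the product `[H]/N=[C:6](\C)[O:9][C@@H:8](C)[NH2:4]` the amino group sits on C8, and O9 bridges C8 and C6. Read bond by bond: N4-C8 forms, C6-O9 forms, C6-N4 breaks, and C8-O9 drops to a single bond. The imino double bond on C6 is drawn the same on both sides. The four reacting atoms N4, C8, O9 and C6 close a ring of four atoms at the transition state.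

What would one expect from these structures alone? A forecaster reasoned that N4 would still act as a nucleophile toward the carbonyl carbon C8. It reasoned that this attack would pile negative charge on O9 and positive character on C6. The forecaster therefore expected the nitrogen-carbon bond to change earliest, and it expected the closing of O9 onto C6 and the loss of the old bond to come as a second phase, so that the path would show two stages. The forecaster thought the transition state would fall where the new nitrogen-carbon bond is growing while the old bond is still largely whole, and it expected a central position on the path. The forecaster argued that a cyclic arrangement of four atoms, lost amidine conjugation and the lack of a proton relay should make the barrier high.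

Now the calculation. Two conventions come in here: the level is B3LYP-D3(BJ)/def2-SVP in the gas phase and the energies are given in electronic energy, unless something else is named; a barrier is counted from the complex of the two partners, and the bond orders are of Wiberg's kind, in the IAO basis.

Look at the reactant end of the path, at how the nitrogen stands to the carbonyl carbon and the oxygen to the amidine carbon: 1% into the stretch of the path in which the bonds change, the electronic energy at B3LYP-D3(BJ)/def2-SVP in the gas phase stands at 10.2 kcal/mol above the complex of the two partners; N4-C8 is 2.35 Å long (bond order 0.10), C6-O9 is 2.58 Å long (0.01), C6-N4 is 1.40 Å long (1.09).

Where does the top of the path lie? In the calculation, the transition state comes at 65% of the stretch of the path in which the bonds change. The saddle point stands for a barrier in electronic energy above the complex of the two partners at B3LYP-D3(BJ)/def2-SVP in the gas phase that comes to 49.2 kcal/mol. On the same geometries, the second level yields a barrier in electronic energy above the complex of the two partners at ωB97M-V/def2-TZVP//B3LYP-D3(BJ)/def2-SVP in the gas phase that comes to 46.8 kcal/mol. On the height, the blind forecast of 37.0 kcal/mol for the barrier in electronic energy above the complex of the two partners at B3LYP-D3(BJ)/def2-SVP in the gas phase was 12.2 kcal/mol too low.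

Next, look at the same three distances beyond the saddle point, with an eye on the old bond of the amidine: 76% into the stretch of the path in which the bonds change, the electronic energy at B3LYP-D3(BJ)/def2-SVP in the gas phase stands at 43.6 kcal/mol above the complex of the two partners; N4-C8 is 1.48 Å long (bond order 0.96), C6-O9 is 1.59 Å long (0.72), C6-N4 is 1.82 Å long (0.41).

Do the bonds change one after the other? The marks of the two new bonds answer that: N4-C8 is half changed at 36% of the stretch of the path in which the bonds change, whereas C6-O9 is half changed at 64% of that stretch. For the bond that is given up, C6-N4 is half changed at 68% of that stretch. Concerning the sequence, the blind forecast that N4-C8 would change before C6-O9 along the path holds: along the path N4-C8 changes before C6-O9. The forecast that the path would run in two stages does not hold: the path has a single stage. As to where the saddle point sits, the forecast that the transition state would be central does not hold: judged by how far the bond changes have come, the transition state is late.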